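Let us begin at the reactant end of the path, before any bond has started to change. Write the step out with its labels: `C[C@H:9]1[CH:8]=[C:7](c2ccc([N+](=O)[O-])cc2)[CH2:2][S:1]1(=O)=O>>C/[CH:9]=[CH:8]\[C:7](c1ccc([N+](=O)[O-])cc1)=[CH2:2].O=[S:1]=O`. The step drawn here, read from left to right, is a cheletropic loss of sulfur dioxide from a 3-sulfolene to a diene.

What do you have on the left? One molecule, `C[C@H:9]1[CH:8]=[C:7](c2ccc([N+](=O)[O-])cc2)[CH2:2][S:1]1(=O)=O`. Walk round its ring and count: S1, C2, C7, C8, C9, and back to S1. That is five ring atoms. S1 is the sulfur, and it carries two oxygens, each drawn with a double bond. C2 is a methylene carbon between S1 and C7. C7 and C8 share the one carbon-carbon double bond of this ring. C9 links the ring back to S1; it is a stereocentre and bears one hydrogen and a methyl group. C8 bears one hydrogen. C7 bears the aryl group, a phenyl ring with a nitro group at the para position.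

And on the right? Two molecules: the diene `[CH2:2]=[C:7](/[CH:8]=[CH:9]\C)c1ccc([N+](=O)[O-])cc1` and sulfur dioxide `O=S=O`. In the diene, the four carbons run as a chain: C2, C7, C8, C9. The methyl group stands on the end at C9, and the aryl group stands on C7, next to the methylene end at C2.

Which bonds change? C9-S1 breaks and C2-S1 breaks. Those are the two bonds that break, and they share the sulfur atom S1, which leaves with both of its oxygens. No bond forms between atoms that were apart. Within the carbon chain, C9-C8 rises to a double bond, C7-C2 rises to a double bond, and C8-C7 drops to a single bond.

What stands at the reacting atoms? Take the two carbons that part from sulfur. C9 bears the methyl group and one hydrogen, while C2 bears two hydrogens. The two ends of the chain therefore differ as drawn: one carries a substituent and the other carries none. The aryl group stands on neither of them. It sits on C7, which is bonded to C2 and to C8, and its nitro group stands at the far side of the phenyl ring from C7.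

How far a bond has come means the share that it has made of its change in Wiberg bond order between the path's two ends; energies are electronic, at B3LYP-D3(BJ)/def2-SVP, in the gas phase, counted from the minimum at the reactant end of the path. This step's barrier is 23.9 kcal/mol and its reaction energy +1.6 kcal/mol. The saddle point has C9-S1 at 2.44 Å (bond order 0.27) and C2-S1 at 2.26 Å (bond order 0.37). On the mean the two breaking bonds have come 56% of their way at the saddle point; the 408 steps of its class computed alike show a median of 54%, eight of ten between 50% and 58%: this step lies inside that span. Halved at the median of their reaction energies, +1.1 kcal/mol, these steps show a median of 54% at the saddle points of the half with the lower reaction energies and of 55% in the other half: in this class the two halves do not part clearly; this step is of the half with the higher reaction energies. Three classes computed alike, in the order of their median reaction energies, each with that median and with the median of how far the bonds have come at its saddle points: a 1,3-dipolar cycloaddition of an azide to an alkyne, 145 steps: -66.6 kcal/mol, 22%; a hetero-Diels-Alder reaction of a diene with a heterodienophile, 614 steps: -15.4 kcal/mol, 43%; this step's class, 408 steps: +1.1 kcal/mol, 54%. On the same geometries the more reliable ωB97M-V/def2-TZVP gives this step a barrier of 37.7 kcal/mol and a reaction energy of +13.8 kcal/mol. At ωB97M-V/def2-TZVP the median reaction energy for this step's class would be about +14 kcal/mol in place of +1.1 kcal/mol.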